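How close can somebody come to this reaction's transition state from the structures alone?

Let us take it slowly and begin with what the forecaster could see, and what it could not. The forecaster saw the structures, the bonds that change, the level and the medium. It saw no number from the calculation. The reaction as drawn is `[BH3-:8][NH3+:4].COC[C:9](c1ccco1)=[O:3]>>[BH2:8][NH2:4].COC[C@H:9](c1ccco1)[OH:3]`.

As drawn, from left to right, this step is a transfer of two hydrogens from an amine borane to a carbonyl group.

Partner A is `[BH3-:8][NH3+:4]`, which bears H8, N4, H4 and B8, and partner B is `COC[C:9](=[O:3])c1ccco1`, which bears O3 and C9.

Read the drawing atom by atom. In partner A, B8 and N4 are joined, H8 sits on B8, and H4 sits on N4. In partner B, C9 is doubly bonded to O3 and also carries a methoxymethyl group and a furan ring. That ring has five ring atoms and is joined through the carbon next to its oxygen. H8 moves from B8 to C9, and H4 moves from N4 to O3. So H8-C9 and H4-O3 form, while B8-H8 and H4-N4 break, and C9-O3 drops to a single bond. In the drawn products, B8 and N4 are still joined and each bears two hydrogens. C9 now bears four different groups: the former H8, O3 with its hydrogen, the methoxymethyl group and the furan ring.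

Now the forecaster's reasoning. The forecaster reasoned that the ether oxygen one carbon away from C9 would ease the hydride attack. The forecaster thought that the furan ring would conjugate with the carbonyl group and lower the energy of the reactant somewhat. It concluded that these effects would roughly offset, and that the barrier should lie close to that of a simple aryl ketone. For the geometry, the forecaster expected the hydride motion to lead and the proton to lag. It pictured the B8-H8 bond as well stretched and the bond from H8 to C9 as partly made. The forecaster reasoned that N4 should still hold H4 because O3 would become a good proton acceptor only once negative charge had gathered on it. The forecaster averaged the hydride transfer and the proton transfer and judged the transition state to be central overall.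

Now the calculation. It locates a saddle point with a single imaginary frequency of 810i cm-1, and the path has a single stage.

The first number to ask for is the height of the climb. Unless something else is named, an energy here is an electronic energy at ωB97M-V/def2-TZVP on geometries from B3LYP-D3(BJ)/def2-SVP in the gas phase, and a barrier is counted from the separated molecules. In the calculation, keeping the structures of the saddle point and of the minima on both sides as B3LYP-D3(BJ)/def2-SVP gave them, the barrier in electronic energy above the separated molecules in the gas phase is 5.1 kcal/mol at ωB97X-D/6-311+G(d,p), 6.1 kcal/mol at ωB97X-D/def2-TZVP and 5.9 kcal/mol at ωB97M-V/def2-TZVP. The blind forecast of 24.0 kcal/mol for the barrier in electronic energy above the separated molecules at ωB97M-V/def2-TZVP//B3LYP-D3(BJ)/def2-SVP in the gas phase was 18.1 kcal/mol too high.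

For the step as a whole, the calculation arrives at a reaction energy in electronic energy between the separate, relaxed molecules of the two sides at ωB97M-V/def2-TZVP//B3LYP-D3(BJ)/def2-SVP in the gas phase that comes to -22.4 kcal/mol.

The cost of reshaping each partner for the saddle point comes next. The electronic distortion energy of partner A at B3LYP-D3(BJ)/def2-SVP in the gas phase, 23.2 kcal/mol, is larger than that of partner B, 17.0 kcal/mol. The two reshaped partners then meet with an electronic interaction energy of -39.8 kcal/mol between the two distorted partners at the transition state at B3LYP-D3(BJ)/def2-SVP in the gas phase. On the frontier orbitals, the gap from the HOMO of partner B to the LUMO of partner A at B3LYP-D3(BJ)/def2-SVP, 6.8 eV, is larger than the gap from the HOMO of partner A to the LUMO of partner B at B3LYP-D3(BJ)/def2-SVP, 5.6 eV.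

Let us go to the geometry, bond by bond. For the bond that H8 makes to carbon, the calculation has an H8-C9 distance of 1.11 Å at the product end of the path and an H8-C9 distance of 1.37 Å at the transition state. The forecast of 1.45 Å for H8-C9 was 0.08 Å too long, which counts as a hit.

Turn to the nitrogen side, where the optimised structures have an H4-N4 distance of 1.02 Å at the reactant end of the path and an H4-N4 distance of 1.17 Å at the transition state. The forecast of 1.10 Å for H4-N4 was 0.07 Å too short, which counts as a hit.

The other two bonds of the set come in at an H4-O3 distance of 1.34 Å and a B8-H8 distance of 1.38 Å.

Turning to the imaginary mode, of the stretching of the four forming and breaking bonds in the imaginary mode, H8-C9 makes up 34%, and of the stretching of the four forming and breaking bonds in the imaginary mode, H4-O3 makes up 31%. Along the path H8-C9 and H4-O3 change together.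

That leaves the look of the transition state, which means asking how far each bond has come. For that question, charges are IAO charges and bond orders are Wiberg bond orders in the IAO basis, at B3LYP-D3(BJ)/def2-SVP. Beside the four bonds of the transfer, the calculation has a bond order of 1.30 for C9-O3 at the transition state and a bond order of 0.92 for B8-N4. On the side of H8, H8-C9 stands at 47% of its change in bond order, and B8-H8 stands at 50% of its change in bond order. For H4, H4-O3 stands at 37% of its change in bond order, and H4-N4 stands at 37% of its change in bond order. Over the whole set, the four forming and breaking bonds have made 43% of their change in bond order on average, with a synchronicity of 0.91 at the transition state. The blind forecast that the transition state would be central holds: this is a central transition state.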